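The bonds to be made in `CO[CH:6]=[C:5]=O.C1[CH:8]=[CH:3]1>>CO[C@H:6]1[C:5](=O)[C@@H:8]2C[C@H:3]12` are C6-C3 and C5-C8. C6-C5 drops to a single bond, and C8-C3 drops to a single bond; no bond breaks. One molecule is methoxyketene: C5 is the central carbon of the cumulated chain, doubly bonded to both C6 and its oxygen, and C6 carries one hydrogen and the methoxy group. The other molecule is cyclopropene: C8 and C3 are its two doubly bonded ring carbons, each with one hydrogen, and the third ring atom is a methylene carbon. Reading the product atom by atom, C6 has four single bonds: to the methoxy oxygen, to its hydrogen, to C5 and to C3. C5 keeps its oxygen as a ketone carbonyl and has C6 and C8 as its carbon neighbours. C8 and C3 remain joined to each other and to the methylene carbon, so the ring of three carbons stays in the product. The new bonds close a second ring of four carbons, running C6, C5, C8, C3, and the two rings share the C8-C3 bond. The product is therefore a cyclobutanone fused to a cyclopropane, a bicyclic skeleton of five carbons. C6, C8 and C3 are stereocentres in the product as drawn. All of this happens in one step, so a single saddle point lies between the two partners and the product. How high is the barrier to it?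

No structure was relaxed in a solvent: each number there rests on single points at the gas-phase geometries and is set against the gas phase; energies are electronic, at B3LYP-D3(BJ)/def2-SVP, the barrier counted from the complex of the two partners; 0.5 kcal/mol or less counts as about the same. The calculation gives this step a barrier of 7.1 kcal/mol in the gas phase. C5 is the carbon of the carbonyl group in the product. Acetonitrile lowers the barrier by 1.0 kcal/mol in the conductor-like model and lowers it by 0.7 kcal/mol in SMD. C6 is the carbon that carries the methoxy group in both drawn structures. Toluene lowers the barrier by 0.5 kcal/mol in the conductor-like model and lowers it by 0.2 kcal/mol in SMD: both count as about the same as in the gas phase. In the conductor-like model the barrier comes out about the same in acetonitrile and in toluene: 0.5 kcal/mol apart. The methylene carbon takes part in none of the bonds that change. Charges are IAO charges. The labelled atoms are, as drawn, C6 and C5 of the ketene and C8 and C3 of the ring; at them C6-C3 and C5-C8 form, and C6-C5 and C8-C3 each drop to a single bond. Signs aside, the labelled atoms bear 0.12 e less charge at the transition state than at the reactant end of the path. Take 100 steps computed alike whose labelled atoms bear over 0.10 e less charge, signs aside, at the transition state: acetonitrile in the conductor-like model lowers the barrier in 31 of them, leaves it about the same in 36 and raises it in 33; this step is among the 31 with the lower barrier; in SMD acetonitrile lowers this step's barrier.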